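`C[C:5](C)=[CH:2]CC#N.C[C:7](=[O:1])[O:4][OH:8]>>C[C:5]1(C)[C@@H:2](CC#N)[O:8]1.C[C:7]([OH:1])=[O:4]`

`C[C:5](C)=[CH:2]OC(F)(F)F.C[C:7](=[O:1])[O:4][OH:8]>>C[C:5]1(C)[C@H:2](OC(F)(F)F)[O:8]1.C[C:7]([OH:1])=[O:4]`

The pair shown is made of two reactions of a single class: each time, from left to right as drawn, an epoxidation of an alkene by a peracid (the Prilezhaev reaction).

The cyanomethyl member and the trifluoromethoxy member share the peracid on the left-hand side and the carboxylic acid on the right-hand side. In each, the partner of the peracid is an alkene whose double bond joins C5, the carbon with two methyl groups, to C2, the carbon with one hydrogen. The carboxylic acid stands on the right-hand side beside an epoxide. The ring of that epoxide has three members. The right-hand side has three bonds that the left-hand side lacks: C5-O8 and C2-O8, which close the ring, and H8-O1 in the carboxylic acid. Two bonds are gone: O8-H8 and O8-O4. C5-C2 drops to a single bond, C7-O1 drops to a single bond, and O4-C7 rises to a double bond. The changed group is the substituent on C2: a cyanomethyl group in the cyanomethyl member, a trifluoromethoxy group in the trifluoromethoxy member. It sits on an alkene carbon on the left-hand side and on a ring carbon of the epoxide on the right-hand side, each time directly on an atom whose bonds change. The cyanomethyl group is joined to C2 through its methylene carbon, with the cyano group beyond it; the trifluoromethoxy group is joined to C2 through its oxygen, with the trifluoromethyl carbon beyond it.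

At neither level is a structure relaxed again: reactants and products stand as optimised at B3LYP-D3(BJ)/def2-SVP; either member's reaction energy is a difference between the separate, relaxed molecules of the two sides: right-hand side less left-hand side; neither the kind of energy nor the medium changes: each number is an electronic reaction energy in the gas phase; which member has the lower, that is the more negative, reaction energy is said only for differences above 1.0 kcal/mol. The cyanomethyl member has a reaction energy of -56.3 kcal/mol at M06-2X/def2-TZVP, the trifluoromethoxy member one of -57.3 kcal/mol: a difference of 1.0 kcal/mol, too close to call. For the reaction energy at ωB97M-V/def2-TZVP the calculation returns -53.6 kcal/mol for the cyanomethyl member and -55.1 kcal/mol for the trifluoromethoxy member, so that the trifluoromethoxy member lies 1.5 kcal/mol lower. Subtracting the cyanomethyl member's reaction energy from the trifluoromethoxy member's gives the energy of a formal exchange: the trifluoromethoxy member's reaction forwards, the cyanomethyl member's backwards. As the level changes, the cyanomethyl member's reaction energy shifts by +2.7 kcal/mol, the trifluoromethoxy member's by +2.2 kcal/mol; the difference was -1.0 kcal/mol and becomes -1.5 kcal/mol: a change of 0.5 kcal/mol. In this class, where 756 pairs of 492 reactions are counted, a reaction energy shifts by 3.1 kcal/mol in the median, a difference by 0.2 kcal/mol (sizes only); eight in ten differences change by 0.4 kcal/mol at most; ranking is possible at M06-2X/def2-TZVP for 420 pairs: at ωB97M-V/def2-TZVP the ranking comes out the same in 391, opposite in none, too close to call in 29; this pair was itself counted for the class. Looking ahead to the next pair of this class, the difference at M06-2X/def2-TZVP serves as the estimate at ωB97M-V/def2-TZVP, to within 0.4 kcal/mol eight times out of ten; in 391 of the 420 ranked pairs the lower member stays the same; one reaction energy alone shifts by 3.1 kcal/mol in the median, at least double the 0.2 kcal/mol of a difference; whether either level is right in itself, these counts do not say. For this pair the rule is off by 0.5 kcal/mol, a miss outside the 0.4 kcal/mol that covers eight pairs in ten; and a ranking is possible at ωB97M-V/def2-TZVP (the trifluoromethoxy member lower) but not at M06-2X/def2-TZVP.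

How often such an estimate holds was counted on some computed cases of the class; for further cases it may hold less often.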